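Bonds to settle in `c1ccc(O/[CH:9]=[CH:2]/[CH2:7][S:4][C:6]#[N:3])cc1>>c1ccc(O[C@H:9]([N:3]=[C:6]=[S:4])[CH:2]=[CH2:7])cc1`: N3-C9 has to be made and S4-C7 has to be broken. The step drawn here, read from left to right, is a [3,3]-sigmatropic rearrangement of an allylic cyanate or thiocyanate to an isocyanate or isothiocyanate. The reactant is a thiocyanate: C7 is a methylene carbon carrying S4, S4 carries C6, and C6 is the cyano carbon, triply bonded to N3. C7 is also joined to C2, and C2 is double-bonded to C9, with that double bond drawn trans. C9 holds one hydrogen and the phenoxy group, attached through its oxygen. On the way to the product, N3-C6 drops to a double bond and C6-S4 rises to a double bond, which gives an isothiocyanate group attached through N3 to C9. C2-C9 drops to a single bond and C7-C2 rises to a double bond, leaving C7 as the methylene end of a vinyl group on C9. In the product, C9 bears four different partners (hydrogen, the phenoxy oxygen, N3 and C2) and is drawn as a stereocentre with one configuration. At the saddle point, the reacting atoms N3, C6, S4, C7, C2 and C9 form a ring of six atoms. Nothing was optimised in a solvent model: the gas-phase geometries are kept, and the energy in such a model is computed on them as they are; all barriers rest on electronic energies from B3LYP-D3(BJ)/def2-SVP; the zero of every barrier is the reactant at its lowest located minimum. From a conductor-like polarizable continuum model of acetonitrile to the SMD (solvation model based on density) continuum model of acetonitrile this step's barrier goes from 12.6 kcal/mol to 11.7 kcal/mol: a change of -0.9 kcal/mol. Across the 384 steps counted in this class, the barrier shifts by a median of -0.7 kcal/mol, in eight of ten steps by -1.3 kcal/mol to -0.3 kcal/mol; this step belongs to those counted and lies within that span. Where a further step of this class comes in, the barrier in the conductor-like model of acetonitrile less 0.7 kcal/mol serves as the estimate of the one in the SMD model of acetonitrile; the margin on that is 0.6 kcal/mol (so far does the span reach from its median); the margin speaks of the shift alone and leaves open whether either model is right; at 0.6 kcal/mol the margin is over half of the median's 0.7 kcal/mol: the rule says which way the barrier shifts rather than how far. Worked through for this step, 12.6 kcal/mol less 0.7 kcal/mol equals 11.9 kcal/mol, while the SMD model of acetonitrile gives 11.7 kcal/mol, and that leaves 0.2 kcal/mol, inside the margin; without the 0.7 kcal/mol of the rule the gap is 0.9 kcal/mol. On the same geometries the more reliable ωB97M-V/def2-TZVP puts this step's gas-phase barrier 7.9 kcal/mol higher than B3LYP-D3(BJ)/def2-SVP does.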